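`[Rh+2:2]<-1<-2<-3<-4(<-[n:5]5c(SC)n(C)c(=O)c(C#N)c5-c5[cH:4]ccs5)([O:6]C(=[O:1])C(C)(C)C)<-[c-]5([c]1([c]4([c]2(C)[c]35C)C)C)C`

We begin with the organic partner: a pyrimidinone ring bearing methylthio, methyl, cyano and thienyl groups, held on Rh2 through its ring nitrogen N5. On the thiophene, C4 carries H4 and sits next to the carbon that joins the two rings. We write the step on the board: `[Rh+2:2]<-1<-2<-3<-4(<-[n:5]5c(SC)n(C)c(=O)c(C#N)c5-c5[cH:4]ccs5)([O:6]C(=[O:1])C(C)(C)C)<-[c-]5([c]1([c]4([c]2(C)[c]35C)C)C)C>>[Rh+2:2]<-1<-2<-3<-4<-5(<-[O:6]=C([OH:1])C(C)(C)C)([c:4]6c(scc6)-c6[n:5]5c(SC)n(c(=O)c6C#N)C)<-[c]5([c-]4(C)[c]1([c]2(C)[c]53C)C)C`

The step is a carbon-hydrogen cleavage at rhodium in which a bound carboxylate takes the hydrogen. An arrow in the drawing marks a ligand atom that lends electrons to the metal, and arrows from neighbouring carbons stand together for one side-on hold. The ligands on Rh2 at the start include pentamethylcyclopentadienyl and pivalate. The pivalate sits on Rh2 through O6, and O1 is its other oxygen. It is not drawn, but at the start C4 is in contact with Rh2. By the drawing, Rh2-C4 and H4-O1 form, and C4-H4 breaks. The complex is a cation with one charge, taken without a counterion. The origin of the coordinates and energies is a neural network potential, OrbMol v2.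

The forecaster, who saw the drawing, the type of step and a note on the start, and no number, took the metal for a cationic, electron-poor rhodium centre under a strongly donating ring, with N5 as anchor and O1 pointing toward H4. It reasoned that the contact of C4 with the metal had already paid much of the cost of bringing the arene in, leaving a concerted shift of H4 from C4 to O1 while O6 stayed on the metal. It judged pivalate a fairly strong base, the thiophene carbon electron-rich and the hydrogen slightly acidified by the cyano pyrimidinone, and it took these, with a gas-phase cation suited to a tight saddle point that shares its charge, as signs of a modest barrier. For the finish it pictured a metallacycle with a strong Rh2-C4 bond and pivalic acid held through its carbonyl oxygen. Against that it set the pressing of the methylthio group on the methylated ring as the two heterocycles came toward one plane, along with the weaker hold of a neutral acid, and it judged that these nearly cancelled. It placed the saddle point roughly central, with the metal-carbon bond almost formed and the carbon-hydrogen bond well stretched.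

Now we read the calculation along the bonds that change. At the outset Rh2-C4 is 2.60 Å, at the top 2.22 Å, at the finish 2.02 Å. For Rh2-C4 at the saddle point the forecast was 2.19 Å, 0.03 Å too short. At the outset C4-H4 is 1.08 Å, at the top 1.31 Å. The forecast of 1.35 Å for C4-H4 at the saddle point turned out 0.04 Å too long. H4-O1 is 1.34 Å at the top and 0.98 Å at the finish. At the top the angle C4-H4-O1 comes to 167°.

Next we turn to the contacts that stay on the metal. Rh2-N5 is 2.14 Å at the outset, 2.17 Å at the top and 2.15 Å at the finish. At the top Rh2-O6 stands at 2.11 Å; it is 2.06 Å at the outset and 2.17 Å at the finish. At the top the angle N5-Rh2-C4 is 77°, at the finish 78°. At the top the angle O6-Rh2-C4 comes to 99°.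

That leaves the energies for the board. OrbMol v2 aims to copy ωB97M-V/def2-TZVPD, and a small network trained at this level on like steps corrected its electronic energies. Zero-point energy is left out of the electronic energies, while a hydrogen moves in this step. The measure is gas-phase electronic energy, from the starting minimum. The computation returns a climb of 9.1 kcal/mol to the saddle point. One initial conformer lies behind the barrier. The barrier counts from the form with one free carboxylate arm, not from the chelate. On the barrier the forecaster named 10.0 kcal/mol, which is 0.9 kcal/mol too high. Counted from the start, the final form is 8.6 kcal/mol lower. The forecast of -2.0 kcal/mol for the end minus the start turned out 6.6 kcal/mol too high.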